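`C[C:1]#[N+:6][CH2-:5].C[C:3]#[C:9]c1ccccc1Cl>>C[C:1]1=[N:6][CH2:5][C:9](c2ccccc2Cl)=[C:3]1C`

`[CH:1]#[N+:6][CH2-:5].C[C:3]#[C:9]c1ccccc1Cl>>C[C:3]1=[C:9](c2ccccc2Cl)[CH2:5][N:6]=[CH:1]1`

As drawn, from left to right, either reaction is a 1,3-dipolar cycloaddition of a nitrile ylide to an alkyne.

The methyl member and the hydrogen member share the same alkyne. Its carbon-carbon triple bond is C3-C9, with a methyl group on C3 and, on C9, a benzene ring that carries a chlorine atom on the ring carbon next to its point of attachment. Each member also has a nitrile ylide as its other partner. In it, C1 is triple-bonded to the positively charged N6, and N6 carries C5, a methylene carbon with the negative charge. Both charges sit on this one molecule, so it is neutral overall. In both reactions two new bonds form, C1-C3 and C5-C9, joining the two ends of the ylide to the two alkyne carbons, and no bond breaks. Each product is a five-membered ring with one nitrogen atom in it. In that ring C1 is double-bonded to N6, C5 is a neutral methylene between N6 and C9, and C3-C9 is drawn as a double bond. The one change between the members sits on C1: the methyl member has a methyl group there, the hydrogen member a hydrogen atom. C1 takes one of the new bonds, so this group stands directly on a reacting atom. The methyl member's product has methyl groups on both C1 and C3; the hydrogen member's has a hydrogen atom on C1 and a methyl group on C3.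

Each structure is the one optimised at B3LYP-D3(BJ)/def2-SVP, whatever the level of its energy; either member's barrier starts from the separated molecules; two barriers that lie 1.0 kcal/mol or less apart count as too close to call; electronic energy and the gas phase apply to every barrier here.

The methyl member's barrier stands at 4.4 kcal/mol and the hydrogen member's at 6.0 kcal/mol at B3LYP-D3(BJ)/def2-SVP, a gap of 1.6 kcal/mol with the methyl member as the lower.

At B3LYP-D3(BJ)/def2-TZVP the barrier is 6.7 kcal/mol for the methyl member and 8.1 kcal/mol for the hydrogen member; the gap is 1.4 kcal/mol, and the lower barrier is the methyl member's.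

Set against B3LYP-D3(BJ)/def2-SVP, B3LYP-D3(BJ)/def2-TZVP moves the methyl member's barrier by +2.3 kcal/mol and the hydrogen member's by +2.1 kcal/mol; the hydrogen member's barrier less the methyl member's makes a gap of +1.6 kcal/mol before the change and of +1.4 kcal/mol after, a move of 0.2 kcal/mol.

Over 164 counted pairs, made of 191 reactions of this class, the sizes of the moves have these medians: 1.6 kcal/mol for a barrier, 0.2 kcal/mol for a gap; for eight of ten gaps the move is 0.6 kcal/mol or less; counted over the 113 pairs whose gap is called at B3LYP-D3(BJ)/def2-SVP: the same order at B3LYP-D3(BJ)/def2-TZVP in 101, the other order in none, too close to call in 12; this pair is among those counted.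

For a further pair of this class, take the gap at B3LYP-D3(BJ)/def2-SVP as the estimate of the gap at B3LYP-D3(BJ)/def2-TZVP, usually to within 0.6 kcal/mol; the barriers themselves move at least twice as far: 1.6 kcal/mol in the median against 0.2 kcal/mol; the 0.6 kcal/mol comes from the spread of the gaps' moves and says nothing of the error of either level.

This pair's gap moves by 0.2 kcal/mol, within the allowance of 0.6 kcal/mol; the pair's order holds: the methyl member has the lower barrier at B3LYP-D3(BJ)/def2-SVP and at B3LYP-D3(BJ)/def2-TZVP.

How often such an estimate holds was counted on some computed cases of the class; for further cases it may hold less often.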